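The forecaster thought at once of the two charges in this reaction. The reaction as drawn is `c1(-c2cc3c(ncnc3s2)N[C@H]([C@](OC)([O-:5])[NH2+:4]CCC)CO)ccccc1.c1[nH:8][c:2](ccc1)=[O:7]>>c1ccc(cc1)-c1cc2c(ncnc2N[C@H]([C@]([NH:4]CCC)(OC)[OH:5])CO)s1.c1[c:2]([n:8]ccc1)[OH:7]`.

Start with the left side. The substrate has one tetrahedral carbon that carries four groups: N4, O5, a methoxy group, and a carbon bearing a hydroxymethyl group and an amino link to a fused ring system with a phenyl group on it. N4 carries a propyl group and a positive charge, and O5 carries a negative charge. The pyridone is a six-membered ring. Its nitrogen N8 bears H8, and its neighbouring carbon C2 bears the oxygen O7. On the right side N4 is a neutral amine nitrogen and O5 is a hydroxyl oxygen that carries the former H8. O7 carries the former H4, and N8 has lost its hydrogen. Two bonds form, O5-H8 and H4-O7, and two break, N4-H4 and N8-H8. What happens here is a proton relay through 2-pyridone which converts a zwitterionic tetrahedral adduct into the neutral one.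

The forecaster judged the charge-separated substrate to be very high in energy, with a naked alkoxide beside an ammonium centre. It reasoned that neutralising those charges would release a great deal of energy. It concluded that the barrier should be small. The forecaster thought the barrier would be set mainly by the need to move two protons at once. It expected zero-point loss in the stretching modes to lower the free-energy barrier further. The forecaster reasoned that the alkoxide was by far the strongest base present. It thought N8-H8 should be clearly stretched at the saddle point. The forecaster argued that O7 would turn basic only once the pyridone had lost H8. It concluded that N4-H4 should be only moderately stretched at the saddle point.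

Now to the calculation. OrbMol v2 (a neural network potential) supplied both energies and geometries. Energies are gas-phase free energy (low modes after Grimme, at 298 K and 1 atm), counted from the path's first minimum, unless noted; in that minimum the molecules lie together as one complex.

For this step the calculation finds a barrier that comes to 2.2 kcal/mol. The blind forecast of 3.0 kcal/mol for the barrier came out 0.8 kcal/mol too high. The step as a whole comes with a reaction energy that comes to -2.4 kcal/mol between the path's two minima, where the products stay together as one complex. At this level, and between those minima, the step releases less energy than the forecaster expected. The barrier rests on a single starting conformer.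

A chemist reading the result wants the geometry of the saddle point next. GFN2-xTB provided the Wiberg bond orders. Turn to the two new bonds, O5-H8 and H4-O7. O5-H8 at the saddle, 1.14 Å, is shorter than H4-O7, 1.53 Å. That saddle point has O5-H8 with a bond order of 0.52 in the transition state and H4-O7 with a bond order of 0.17. The products carry an O5-H8 distance of 0.99 Å at the path's product end and an H4-O7 distance of 1.00 Å at the product end of the path.

The two bonds that break come next. The optimised saddle point shows N4-H4 with a bond order of 0.72 in the transition state and N8-H8 with a bond order of 0.34. The bond from C2 to its oxygen appears there as O7-C2 with a bond order of 1.40.

Now the lengths of the breaking bonds, beginning on the substrate. The reactant side has N4-H4 measuring 1.03 Å at the start of the path, and the saddle point has N4-H4 measuring 1.09 Å at the transition state. The forecast of 1.13 Å for N4-H4 was 0.04 Å too long.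

That leaves the bond on the pyridone ring nitrogen. The calculation pairs an N8-H8 distance of 1.05 Å in the path's first minimum with N8-H8 at 1.37 Å at the saddle. The guess of 1.25 Å for N8-H8 lay 0.12 Å too short. The potential imitates ωB97M-V in def2-TZVPD. A correction fitted to DFT on related steps lowered the energy of the saddle point by three tenths of a kcal/mol.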